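The reactant `O=C1CC=CCO1` is a six-membered ring lactone. Its labelled form `O=[C:4]1[CH2:3][CH:6]=[CH:5][CH2:9][O:2]1` shows how the groups are placed. The carbonyl carbon C4 carries an oxygen outside the ring and is joined inside the ring to the oxygen O2 and to the methylene carbon C3. A second methylene carbon, C9, is attached to O2. Between the two methylene groups lies the ring double bond C6-C5, with C6 next to C3 and C5 next to C9. The products are `O=[C:4]=[O:2]` and `[CH2:3]=[CH:6][CH:5]=[CH2:9]`, so the ring has to open at two places. C3-C4 breaks and C9-O2 breaks, which frees C4 with its two oxygen atoms. In the carbon chain that remains, C3-C6 rises to a double bond, C5-C9 rises to a double bond, and C6-C5 drops to a single bond. In the three-atom fragment, O2-C4 rises to a double bond. All six changes belong to the same step, written in full as `O=[C:4]1[CH2:3][CH:6]=[CH:5][CH2:9][O:2]1>>O=[C:4]=[O:2].[CH2:3]=[CH:6][CH:5]=[CH2:9]`.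

How high is the saddle point of this step above the lactone, and how does the energy of the two fragments stand against that of the ring? How does each answer depend on the level chosen? A convention is needed for this: energies are given in electronic energy at B3LYP-D3(BJ)/def2-SVP in the gas phase, unless something else is named, and a barrier is counted from the reactant at its lowest located minimum. The saddle point and the minima on both sides were optimised at B3LYP-D3(BJ)/def2-SVP, and the remaining levels are single points on those structures. For the geometry's own level the calculation finds a barrier in electronic energy above the reactant at its lowest located minimum at B3LYP-D3(BJ)/def2-SVP in the gas phase that comes to 40.3 kcal/mol. The balance between the two sides is a 1.4 kcal/mol reaction energy in electronic energy between the separate, relaxed molecules of the two sides at B3LYP-D3(BJ)/def2-SVP in the gas phase.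

The next level keeps the name of the method and changes the basis set. Here the computed values are a barrier in electronic energy above the reactant at its lowest located minimum at B3LYP-D3(BJ)/def2-TZVP//B3LYP-D3(BJ)/def2-SVP in the gas phase that comes to 37.3 kcal/mol and a -4.7 kcal/mol reaction energy in electronic energy between the separate, relaxed molecules of the two sides at B3LYP-D3(BJ)/def2-TZVP//B3LYP-D3(BJ)/def2-SVP in the gas phase. As for the shift, going from B3LYP-D3(BJ)/def2-SVP to B3LYP-D3(BJ)/def2-TZVP//B3LYP-D3(BJ)/def2-SVP, in electronic energy in the gas phase, lowers the barrier, counted from the reactant at its lowest located minimum, by 3.0 kcal/mol.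

The third level comes next. The single points yield a barrier in electronic energy above the reactant at its lowest located minimum at ωB97M-V/def2-TZVP//B3LYP-D3(BJ)/def2-SVP in the gas phase that comes to 45.4 kcal/mol, beside a 1.0 kcal/mol reaction energy in electronic energy between the separate, relaxed molecules of the two sides at ωB97M-V/def2-TZVP//B3LYP-D3(BJ)/def2-SVP in the gas phase. Against the geometry's own level, going from B3LYP-D3(BJ)/def2-SVP to ωB97M-V/def2-TZVP//B3LYP-D3(BJ)/def2-SVP, in electronic energy in the gas phase, raises the barrier, counted from the reactant at its lowest located minimum, by 5.1 kcal/mol.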